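Look at what is drawn: `COC(=O)C[C:7](=[O:1])[CH:8]=[C:9]=[O:3].C[C:6]#[C:10]C>>COC(=O)C[c:7]1[o:1][c:6](C)[c:10](C)[c:9](=[O:3])[cH:8]1`. C7 carries the carbonyl oxygen O1 and a side chain that ends in an ester group. Next to it stands C8, a carbon with one hydrogen. C9 is the ketene carbon, double-bonded to both C8 and O3. C6 and C10 are the two alkyne carbons, and each bears one methyl group.

As drawn, from left to right, this step is a [4+2] cycloaddition of an alpha-oxoketene with an alkyne to a 4H-pyran-4-one.

Two bonds form, O1-C6 and C9-C10, and the product is a six-membered ring. C7-C8 rises to a double bond, while O1-C7 and C8-C9 each drop to a single bond. C6-C10 drops to a double bond.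

The forecaster pictured the alpha-oxoketene as a very reactive partner. It expected this unactivated alkyne to react less easily than the most reactive partners. The forecaster thought the methyl groups on C6 and C10 would help the alkyne give electrons to the ketene. It expected those same methyl groups to get in the way as the ring closed. For the energy of the whole step, the forecaster reasoned that ketenes were high-energy species and that using one up should release much energy. It expected a strongly downhill step from trading the triple bond and the cumulated double bond for two new single bonds and a conjugated ring. It thought a bare electronic energy would make that figure even more negative.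

Now for the numbers. Barriers are counted from the separated molecules; unless something else is named they are given in electronic energy, in the gas phase, at ωB97M-V/def2-TZVP//B3LYP-D3(BJ)/def2-SVP.

For this step the calculation finds a barrier in electronic energy above the separated molecules at ωB97M-V/def2-TZVP//B3LYP-D3(BJ)/def2-SVP in the gas phase that comes to 21.8 kcal/mol. The blind forecast of 22.0 kcal/mol for the barrier in electronic energy above the separated molecules at ωB97M-V/def2-TZVP//B3LYP-D3(BJ)/def2-SVP in the gas phase was 0.2 kcal/mol too high, which counts as a hit.

A chemist planning a reaction wants to know what that figure becomes for other kinds of energy, so take the same saddle point up the ladder. The first rung carries a barrier in electronic energy with zero-point energy above the separated molecules at ωB97M-V/def2-TZVP//B3LYP-D3(BJ)/def2-SVP in the gas phase that comes to 22.8 kcal/mol. The next rung has a barrier in enthalpy above the separated molecules at ωB97M-V/def2-TZVP//B3LYP-D3(BJ)/def2-SVP in the gas phase that comes to 22.1 kcal/mol. Going from electronic energy to enthalpy at B3LYP-D3(BJ)/def2-SVP in the gas phase moves the barrier, counted from the separated molecules, by 0.3 kcal/mol, which counts as about the same.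

The free-energy rung stands at a barrier in free energy (harmonic, 1 atm) above the separated molecules at ωB97M-V/def2-TZVP//B3LYP-D3(BJ)/def2-SVP in the gas phase that comes to 35.0 kcal/mol. Going from electronic energy to free energy (harmonic, 1 atm) at B3LYP-D3(BJ)/def2-SVP in the gas phase raises the barrier, counted from the separated molecules, by 13.2 kcal/mol.

Grimme's treatment of low modes gives each vibration an entropy between that of a harmonic oscillator and that of a free rotor, closer to the rotor the softer the vibration, while zero-point energy and enthalpy stay harmonic. With that treatment the calculation has a barrier in free energy (low modes after Grimme, 1 atm) above the separated molecules at ωB97M-V/def2-TZVP//B3LYP-D3(BJ)/def2-SVP in the gas phase that comes to 35.3 kcal/mol.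

The standard state is the last choice on the ladder. The harmonic route then ends at a barrier in free energy (harmonic, 1 M) above the separated molecules at ωB97M-V/def2-TZVP//B3LYP-D3(BJ)/def2-SVP in the gas phase that comes to 33.1 kcal/mol. The Grimme route ends at a barrier in free energy (low modes after Grimme, 1 M) above the separated molecules at ωB97M-V/def2-TZVP//B3LYP-D3(BJ)/def2-SVP in the gas phase that comes to 33.4 kcal/mol.

That leaves where the step leads. The path has a -48.9 kcal/mol reaction energy in electronic energy between the minima at the two ends of the path at B3LYP-D3(BJ)/def2-SVP in the gas phase. Its ends also show a -47.3 kcal/mol reaction energy in electronic energy between the minima at the two ends of the path at ωB97M-V/def2-TZVP//B3LYP-D3(BJ)/def2-SVP in the gas phase. The whole step comes to a -55.2 kcal/mol reaction energy in electronic energy between the separate, relaxed molecules of the two sides at ωB97M-V/def2-TZVP//B3LYP-D3(BJ)/def2-SVP in the gas phase. The blind forecast of -55.0 kcal/mol for the reaction energy in electronic energy between the separate, relaxed molecules of the two sides at ωB97M-V/def2-TZVP//B3LYP-D3(BJ)/def2-SVP in the gas phase was 0.2 kcal/mol too high, which counts as a hit.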